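`O=C1CC[N+:4](=[CH2:2])[N-:7]1.c1cncc(C[C:8]#[CH:9])c1`

A methylene carbon, C2, is double-bonded to the positively charged N4, and N4 is bonded to the negatively charged N7, which also carries the ring carbonyl carbon. On the other molecule a pyridylmethyl group stands on the alkyne carbon C8, while the terminal carbon C9 bears hydrogen. The step is drawn as `O=C1CC[N+:4](=[CH2:2])[N-:7]1.c1cncc(C[C:8]#[CH:9])c1>>O=C1CC[N:4]2[CH2:2][C:8](Cc3cccnc3)=[CH:9][N:7]12`. As drawn, from left to right, this step is a 1,3-dipolar cycloaddition of an azomethine imine to an alkyne. Two bonds form, C2-C8 and N7-C9; C2-N4 drops to a single bond and C8-C9 drops to a double bond. The product holds two five-membered rings that share a nitrogen-nitrogen bond.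

The forecaster reasoned that the methylene spacer would isolate the pyridine ring from the triple bond. It reasoned that the alkyne would behave as an alkyl-substituted terminal acetylene with no activating electron-withdrawing group. The forecaster expected the bending of the linear alkyne toward the product geometry to cost energy. The barrier was expected to stand above that of an activated acrylate-type partner. For the reaction energy the forecaster thought that sigma bonds gained at the cost of pi bonds would favour the product. It reasoned that the charge separation of the dipole would be quenched. It thought that the remaining double bond would be conjugated with the N7 lone pair. The forecaster concluded that the reaction should be more exothermic than the corresponding alkene cycloaddition.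

What follows is electronic energy at ωB97M-V/def2-TZVP on geometries from B3LYP-D3(BJ)/def2-SVP in the gas phase, with each barrier counted from the separated molecules, wherever nothing else is named. The calculation gives a 9.2 kcal/mol barrier in electronic energy above the separated molecules at ωB97M-V/def2-TZVP//B3LYP-D3(BJ)/def2-SVP in the gas phase. On the height of the saddle point, the blind forecast of 17.0 kcal/mol for the barrier in electronic energy above the separated molecules at ωB97M-V/def2-TZVP//B3LYP-D3(BJ)/def2-SVP in the gas phase lies 7.8 kcal/mol over the calculated value.

Zero-point energy brings a 10.6 kcal/mol barrier in electronic energy with zero-point energy above the separated molecules at ωB97M-V/def2-TZVP//B3LYP-D3(BJ)/def2-SVP in the gas phase. The next kind of energy, enthalpy, yields a 10.1 kcal/mol barrier in enthalpy above the separated molecules at ωB97M-V/def2-TZVP//B3LYP-D3(BJ)/def2-SVP in the gas phase. Free energy then gives a 24.2 kcal/mol barrier in free energy (harmonic, 1 atm) above the separated molecules at ωB97M-V/def2-TZVP//B3LYP-D3(BJ)/def2-SVP in the gas phase. At B3LYP-D3(BJ)/def2-SVP in the gas phase, free energy (harmonic, 1 atm) in place of electronic energy raises the barrier, counted from the separated molecules, by 15.0 kcal/mol. Treating the low modes after Grimme yields a 24.7 kcal/mol barrier in free energy (low modes after Grimme, 1 atm) above the separated molecules at ωB97M-V/def2-TZVP//B3LYP-D3(BJ)/def2-SVP in the gas phase.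

A standard state is the reference concentration or pressure at which a free energy is quoted, and for dissolved species that reference is a fixed molar concentration. On the molar reference the saddle point stands at a 22.3 kcal/mol barrier in free energy (harmonic, 1 M) above the separated molecules at ωB97M-V/def2-TZVP//B3LYP-D3(BJ)/def2-SVP in the gas phase. The Grimme treatment of the low modes on the same reference brings a 22.8 kcal/mol barrier in free energy (low modes after Grimme, 1 M) above the separated molecules at ωB97M-V/def2-TZVP//B3LYP-D3(BJ)/def2-SVP in the gas phase.

The path ends with a reaction energy of -49.2 kcal/mol in electronic energy between the minima at the two ends of the path at ωB97M-V/def2-TZVP//B3LYP-D3(BJ)/def2-SVP in the gas phase. The geometry method shows a reaction energy of -48.8 kcal/mol in electronic energy between the minima at the two ends of the path at B3LYP-D3(BJ)/def2-SVP in the gas phase. The step also has a reaction energy of -60.0 kcal/mol in electronic energy between the separate, relaxed molecules of the two sides at ωB97M-V/def2-TZVP//B3LYP-D3(BJ)/def2-SVP in the gas phase. The blind forecast of -52.0 kcal/mol for the reaction energy in electronic energy between the separate, relaxed molecules of the two sides at ωB97M-V/def2-TZVP//B3LYP-D3(BJ)/def2-SVP in the gas phase lies 8.0 kcal/mol over the calculated value.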